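Start with what the drawing shows, since nothing else can be trusted yet. In `[CH:7]#[N+:1][NH-:6]` the carbon end, C7, carries one hydrogen, the nitrogen end, N6, carries one hydrogen, and N1 stands between them. In `COB(OC)[CH:9]=[CH2:5]` the two alkene carbons differ: C9 bears the boron atom with its two methoxy groups, and C5 is a bare methylene end.

What has to be known next is which atom can meet which. Two orientations are open. On the substituted carbon at nitrogen path, C7-C5 and N6-C9 form: `[CH:7]#[N+:1][NH-:6].COB(OC)[CH:9]=[CH2:5]>>COB(OC)[C@@H:9]1[NH:6][N:1]=[CH:7][CH2:5]1`. On the substituted carbon at carbon path, C7-C9 and N6-C5 form: `[CH:7]#[N+:1][NH-:6].COB(OC)[CH:9]=[CH2:5]>>COB(OC)[C@H:9]1[CH:7]=[N:1][NH:6][CH2:5]1`. In both, the reacting atoms form a ring of five atoms at the transition state. The boron group ends up on a carbon bonded to N6 in `COB(OC)[C@H:9]1[CH2:5][CH:7]=[N:1][NH:6]1` and on a carbon bonded to C7 in `COB(OC)[C@H]1C=NNC1`. The drawing alone cannot say how high either barrier is.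

What would one expect from the structures? The forecaster reasoned that the empty orbital on boron would polarise the double bond and leave C5 with the largest coefficient in the unoccupied frontier orbital. It expected the occupied frontier orbital of the other partner to have its largest lobe on C7. The forecaster expected the two largest lobes to pair, leaving N6 to close onto C9. The forecaster reasoned that placing the boron group next to the nitrogen end would be easier than placing it alongside the carbon end. The forecaster expected that the substituted carbon at nitrogen path would have the lower barrier.

Energies are given in electronic energy at ωB97M-V/def2-TZVP//B3LYP-D3(BJ)/def2-SVP in the gas phase, unless something else is named, and a barrier is counted from the separated molecules. The blind forecast that the substituted carbon at nitrogen path would have the lower barrier does not hold: the barrier in electronic energy above the separated molecules at ωB97M-V/def2-TZVP//B3LYP-D3(BJ)/def2-SVP in the gas phase on the substituted carbon at nitrogen path, 4.5 kcal/mol, and that on the substituted carbon at carbon path, 3.5 kcal/mol, are about the same.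

What do the two saddle points look like, then? Take one path at a time. The optimised structure has lengths of 2.31 Å for C7-C5 and 2.51 Å for N6-C9 at the transition state of the substituted carbon at nitrogen path. Distance is one measure, and the change in bonding is another that has to be asked for separately. Bond orders are Wiberg bond orders in the IAO basis, at B3LYP-D3(BJ)/def2-SVP. C7-C5 has made 26% of its change in bond order at the transition state of the substituted carbon at nitrogen path, and N6-C9 has made 18% of its change in bond order.

The same two questions go to the substituted carbon at carbon path. Its saddle point shows lengths of 2.41 Å for C7-C9 and 2.29 Å for N6-C5 at the transition state of the substituted carbon at carbon path. C7-C9 has made 21% of its change in bond order, and N6-C5 has made 27% of its change in bond order.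

Where do these saddle points stand between the two sides of the reaction? The transition state is early in both paths.

How much separates the two barriers? The barrier in electronic energy above the separated molecules at ωB97M-V/def2-TZVP//B3LYP-D3(BJ)/def2-SVP in the gas phase of the substituted carbon at carbon path and that of the substituted carbon at nitrogen path lie 1.0 kcal/mol apart, which counts as about the same. Can either path be named from that gap? The substituted carbon at carbon path and the substituted carbon at nitrogen path lie too close to name a winner.

Does the product side separate them? The reaction energy in electronic energy between the separate, relaxed molecules of the two sides at ωB97M-V/def2-TZVP//B3LYP-D3(BJ)/def2-SVP in the gas phase on the substituted carbon at nitrogen path, -65.6 kcal/mol, and that on the substituted carbon at carbon path, -66.0 kcal/mol, are about the same.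

And how do the barriers look at the level of the geometries? The barrier in electronic energy above the separated molecules at B3LYP-D3(BJ)/def2-SVP in the gas phase on the substituted carbon at nitrogen path, 0.7 kcal/mol, and that on the substituted carbon at carbon path, 0.1 kcal/mol, are about the same.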